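How do the barriers of these two reactions compare, kind by kind, from the electronic energy to the free energy?

Let us begin with the drawings themselves: the first reaction is `N#[C:2][O:1]C[C:11](O)=[O:4]>>N#[C:2][O:4][C:11]1(O)C[O:1]1`, and the second reaction is `c1oc[cH:5]c1[NH2:3]>>C1=[C:5]=C([NH3+:3])[CH-]O1`. Everything I say next comes from reading those two lines atom by atom, and I suggest you keep a finger on each label as we go.

Take the first reaction. What goes in is a short open chain with a group at each end. At one end stands a carboxylic acid group: C11 carries a hydroxyl group and a double bond to O4. C11 is joined to a methylene carbon, and that carbon is joined to O1. O1 in turn carries the cyano group through its carbon C2, whose triple bond runs to the nitrogen. Two oxygens matter here, O1 in the chain and O4 in the carbonyl group, and at the start the cyano group sits on O1.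

Now trace the cyano group. The bond O1-C2 breaks and the new bond C2-O4 forms: the cyano group has moved from O1 to O4. O1 finds a new partner as well. The bond C11-O1 forms, and it closes a ring of three atoms, made of C11, the methylene carbon and O1. The bond C11-O4 drops to a single bond. Read round the drawing, those four bonds link O1, C2, O4 and C11 in a closed loop, and at the transition state these atoms form a ring of four.

At the end C11 has four single bonds, to O1, O4, the hydroxyl oxygen and the methylene carbon. The carbonyl group of the acid is gone, and an epoxide ring stands in its place, with O4, now bearing the cyano group, and a hydroxyl group on the same ring carbon. The triple bond between C2 and the nitrogen comes through unchanged. The hydrogens of this molecule sit on the methylene carbon and on the hydroxyl oxygen, and they stay where they are.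

All barriers here stand at ωB97M-V/def2-TZVP on geometries from B3LYP-D3(BJ)/def2-SVP in the gas phase; each barrier is counted from the minimum at the reactant end of the path. Temperature 298.15 K; zero-point and thermal terms from a frequency calculation at B3LYP-D3(BJ)/def2-SVP. For the first reaction, in kcal/mol: 79.6 in electronic energy, 78.3 with zero-point energy, 77.7 as an enthalpy, 79.5 as a free energy (harmonic, 1 atm), 79.1 as a free energy (low modes after Grimme, 1 M).

Turn now to the second reaction, which starts from a furan: a ring of five atoms, four carbons and one oxygen, with an amino group on one ring carbon. N3 is the nitrogen of that amino group. C5 is the ring carbon right next to the carbon that bears N3, and it carries H5. The hydrogens of this molecule sit on the ring carbons and on N3.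

The change in the drawing concerns one hydrogen: the bond C5-H5 breaks and the bond N3-H5 forms. H5 has moved from the ring to the nitrogen, across the carbon between them. The heavy atoms keep all their neighbours, and the ring stays a ring of five atoms. What is new at the end lies in how the drawing places its bonds and charges. N3 now bears a formal positive charge, in an ammonium group. The ring carbon between the ammonium-bearing carbon and the ring oxygen bears a formal negative charge. C5 has a double bond to each of its two ring neighbours.

The second reaction's barrier in kcal/mol: electronic energy 81.5; with zero-point energy 78.5; enthalpy 78.2; free energy (harmonic, 1 atm) 78.7; free energy (low modes after Grimme, 1 M) 78.7. A move of the standard state from 1 atm to 1 M changes neither free-energy barrier: one species goes in and one saddle point comes out in each reaction. The low modes' treatment after Grimme moves the first reaction's barrier by about -0.5 and the second's by about 0.0 kcal/mol in the last step, apart from the standard state.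

Now lay the two drawings next to each other. In both, something moves from one atom to another: a cyano group in the first reaction, a hydrogen in the second reaction. The first drawing begins as an open chain and ends with a new ring, and the second drawing begins and ends with its ring of five atoms. The first product is drawn neutral, and the second product carries two formal charges of opposite sign. The groups they carry differ throughout as well. Side by side, one or more of the bonds that form or break in the second reaction end at a hydrogen atom, in the first reaction none does; both start from one molecule and end as one; the two are paired because their electronic barriers lie within 5.0 kcal/mol, their heavy atoms within three, they share no molecule and are not of one class. In electronic energy the second reaction's barrier is the higher by 1.9 kcal/mol; in free energy (low modes after Grimme, 1 M) the two lie within 1.0 kcal/mol of each other: the gap has closed to within that mark. Zero-point energy changes the first reaction's barrier less the second's by +1.7, the step to enthalpy by -0.3, the step to free energy by +1.3 and the last step by -0.4 kcal/mol: +2.3 kcal/mol in all, from -1.9 kcal/mol in electronic energy to +0.4 kcal/mol in free energy (low modes after Grimme, 1 M); a plus raises the first reaction's barrier against the second's. Of the four steps zero-point energy moves the gap most; that step leads in 74 of every 100 pairs of this kind (a hydrogen at the changing bonds in one reaction alone; both from one molecule to one) chosen as this one is, computed alike, in which one step leads at all. Adding zero-point energy moves the second reaction's barrier by -3.0 and the first reaction's by -1.3 kcal/mol: the second reaction's step is the lower.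

In the second reaction the bond C5-H5 breaks at a ring carbon right next to the carbon that bears the amino group. Counted off the drawings, the first reaction has three bonds to hydrogen at its start and the second five. The first reaction has three modes above 2,500 cm-1 in the reactant and three at the saddle point; the second has five and four; in both the first count equals the number of bonds to hydrogen atoms; the second reaction has one such mode fewer at its saddle point and one bond to hydrogen that breaks, C5-H5; the first reaction has none fewer and none that breaks. The first reaction's zero-point step has -0.5 from the modes above 2,500 cm-1 and -0.8 kcal/mol from all other modes together, the second's -5.1 and +2.1 kcal/mol: the part of the modes above 2,500 cm-1 is the lower in the second reaction. As in 79 of 100 pairs of this kind, the reaction with a hydrogen among the atoms whose bonds form or break has the lower zero-point step; this share is counted over all pairs of the kind, and asks only which zero-point step is the lower. The modes above 2,500 cm-1 are the stretches of the bonds to hydrogen; in the second reaction the hydrogen whose bond breaks has no such stretch at the saddle point, and that stretch's zero-point energy comes off the barrier; all other modes together close again 2.9 kcal/mol of the gap of 4.6 kcal/mol that the modes above 2,500 cm-1 put between the two zero-point steps.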